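Start with what the drawings show, and trust nothing else yet. The alkene `[CH2:6]=[C:9](OC(C)=O)C(=O)OC` holds an acetoxy group and a methoxycarbonyl group on one carbon, C9. The alkene `[CH2:6]=[C:9](F)C(=O)OC` holds fluoro and methoxycarbonyl on that same carbon. The other alkene carbon, C6, is a methylene end in both. Each alkene meets the same dipole, `[CH2:1]=[O+:7][O-:2]`, with its carbon C1 and its terminal oxygen O2. Drawn for the acetoxy member, the reaction is `[CH2:1]=[O+:7][O-:2].COC(=O)[C:9](OC(C)=O)=[CH2:6]>>COC(=O)[C@@:9]1(OC(C)=O)[CH2:1][O:7][O:2][CH2:6]1`. C1-C9 forms and O2-C6 forms. The product `COC(=O)[C:9]1(OC(C)=O)[CH2:1][O:7][O:2][CH2:6]1` holds a ring of five atoms. The group that varies stands directly on C9, an atom that gains a bond.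

What should that one change do? The forecaster pictured C1 as the end of the dipole that would give electrons to C9, probably mistakenly, since the nucleophilic end of a carbonyl oxide is the terminal oxygen. From that picture it reasoned that the acetoxy oxygen would push electron density into the alkene and make C9 a poorer target. It thought the acetoxy group would also get in the way near C1. From the same picture the forecaster judged that fluorine would pull electrons away and leave C9 open to attack. It reasoned that fluorine would also welcome the change of C9 to a tetrahedral carbon. The forecaster expected the fluoro member to have the lower barrier, and it guessed a definite size for the gap.

What follows is electronic energy at ωB97M-V/def2-TZVP on geometries from B3LYP-D3(BJ)/def2-SVP in the gas phase wherever nothing else is named, with each barrier counted from the separated molecules. On the order of the two members, the blind forecast that the fluoro member would have the lower barrier does not hold: the barrier in electronic energy above the separated molecules at ωB97M-V/def2-TZVP//B3LYP-D3(BJ)/def2-SVP in the gas phase for the acetoxy member, -6.3 kcal/mol, is lower than that for the fluoro member, -3.1 kcal/mol. The blind forecast of 2.0 kcal/mol for the gap by which the fluoro member would lie below the other, both barriers taken in electronic energy above the separated molecules at ωB97M-V/def2-TZVP//B3LYP-D3(BJ)/def2-SVP in the gas phase, came out 5.2 kcal/mol too large. How wide is the gap, then? The barrier in electronic energy above the separated molecules at ωB97M-V/def2-TZVP//B3LYP-D3(BJ)/def2-SVP in the gas phase of the acetoxy member lies 3.2 kcal/mol below that of the fluoro member.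

An energy gap alone leaves open what happens at the atoms. What must be known next is how far each new bond has come at each transition state. Bond orders are Wiberg bond orders in the IAO basis, at B3LYP-D3(BJ)/def2-SVP. The varied group stands on C9. The questions to put are how far C1-C9 has come, and then how far O2-C6 has come. The two members are about the same in the mean share of their change in bond order that the two forming bonds have made, the share of its change in bond order that C1-C9 has made and the share of its change in bond order that O2-C6 has made, all at the transition state. Does either new bond stand out inside the fluoro member? O2-C6 and C1-C9 are about equally far along at the transition state of the fluoro member. And where on the path do the two transition states sit? The transition state is early in both members.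

One quantity remains for the pair of new bonds: how evenly do they change in each member? The synchronicity at the transition state of the acetoxy member, 0.78, is smaller than that at the transition state of the fluoro member, 0.89. Where does the step end, once the ring is closed? The reaction energy in electronic energy between the separate, relaxed molecules of the two sides at ωB97M-V/def2-TZVP//B3LYP-D3(BJ)/def2-SVP in the gas phase for the fluoro member, -68.5 kcal/mol, is higher than that for the acetoxy member, -70.8 kcal/mol.

A last check takes the method used for the geometries and asks it for the two barriers. The barrier in electronic energy above the separated molecules at B3LYP-D3(BJ)/def2-SVP in the gas phase for the acetoxy member, -10.5 kcal/mol, is lower than that for the fluoro member, -6.3 kcal/mol.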